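`FC(F)[C:9](C(F)F)=[O+:3][O-:2].CC(C)(C)[OH:7]`

Study notes. C9-O7 and O2-H7 have to form and O7-H7 has to break in `FC(F)[C:9](C(F)F)=[O+:3][O-:2].CC(C)(C)[OH:7]>>CC(C)(C)[O:7][C:9](C(F)F)(C(F)F)[O:3][OH:2]`. As drawn, from left to right, this step is an addition of the O-H bond of a single water or alcohol molecule across a carbonyl oxide, computed in the gas phase. Partner A is `[O-:2][O+:3]=[C:9](C(F)F)C(F)F`, which bears O2, O3 and C9, and partner B is `CC(C)(C)[OH:7]`, which bears H7 and O7.

Reading the structures: in partner A, C9 carries two difluoromethyl groups and a double bond to O3. O3 has the formal plus charge, and the terminal O2 has the formal minus charge. In partner B, O7 carries a tert-butyl group and H7. In the product, C9 holds O7, O3 and both difluoromethyl groups, so C9-O3 drops to a single bond. H7 has to move from O7 to O2, and O7 has to attach to C9.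

Open questions for this step: what do the three bonds look like at the saddle point, and how far has each one come? Which partner supplies electrons? How high is the climb, and where does the step end?

The optimised saddle point, with a single imaginary frequency of 228i cm-1, has C9-O7 at 1.99 Å and O2-H7 at 1.56 Å and O7-H7 at 1.04 Å at the transition state. For scale, the ends of the path have O7-H7 measuring 0.98 Å at the reactant end of the path and C9-O7 measuring 1.39 Å at the product end of the path.

Now the progress of each bond. Charges are IAO charges and bond orders are Wiberg bond orders in the IAO basis, at B3LYP-D3(BJ)/def2-SVP. C9-O7 stands at 31% of its change in bond order at the transition state; O2-H7 stands at 21% of its change in bond order; O7-H7 stands at 19% of its change in bond order. Does the transfer of H7 run as one motion? Along the path O2-H7 and O7-H7 change together, and at the transition state, O2-H7 and O7-H7 are about equally far along. Where does the saddle point lie between the two ends? The saddle point is early, and the path has a single stage.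

Next, the direction of electron flow. Partner B has given up 0.13 e of charge at the transition state, and partner A has taken up 0.13 e of charge at the transition state. On the orbital side, the gap from the HOMO of partner A to the LUMO of partner B at B3LYP-D3(BJ)/def2-SVP, 8.6 eV, is larger than the gap from the HOMO of partner B to the LUMO of partner A at B3LYP-D3(BJ)/def2-SVP, 3.7 eV.

Now the energies. Unless the sentence names something else, read every energy as electronic energy at M06-2X/def2-TZVP on geometries from B3LYP-D3(BJ)/def2-SVP in the gas phase and every barrier as measured from the complex of the two partners. The calculation gives a 4.7 kcal/mol barrier in electronic energy above the complex of the two partners at M06-2X/def2-TZVP//B3LYP-D3(BJ)/def2-SVP in the gas phase. For the end of the step, the computed value is a -43.2 kcal/mol reaction energy in electronic energy between the minima at the two ends of the path at M06-2X/def2-TZVP//B3LYP-D3(BJ)/def2-SVP in the gas phase.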